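How far along its path does the saddle point of the step `Fc1ccc([C:2]#[N+:8][O-:3])cc1.C[C:6]#[C:7]Br>>C[c:6]1[o:3][n:8][c:2](-c2ccc(F)cc2)[c:7]1Br` lie, and where does that place it among the steps of its class?

Two bonds have to be made, C2-C7 and O3-C6, and none of the bonds between the labelled atoms has to be broken outright. As drawn, from left to right, this step is a 1,3-dipolar cycloaddition of a nitrile oxide to an alkyne.

The left side of the arrow shows two molecules. The nitrile oxide `[O-:3][N+:8]#[C:2]c1ccc(F)cc1` offers the three-atom chain C2, N8, O3. C2 is joined to N8 by a triple bond, N8 has the formal positive charge, and O3, singly bonded to N8, has the formal negative charge. The alkyne `C[C:6]#[C:7]Br` offers the triple bond C7-C6.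

Beyond these atoms, the step bears the following groups. C2 carries a phenyl ring with a fluorine atom para to C2, and this aryl group stays on C2 in the product. N8 and O3 carry no further group. C6 bears a methyl group and C7 bears a bromine atom, and neither alkyne carbon has a hydrogen on it.

The new bonds pair C2 with the bromine-bearing C7, and O3 with the methyl-bearing C6. In the product `C[c:6]1[o:3][n:8][c:2](-c2ccc(F)cc2)[c:7]1Br`, the atoms O3, N8, C2, C7 and C6 make up one ring of five atoms, linked in that order, and O3-C6 closes it. C2-N8, a triple bond on the left, and C7-C6, also a triple bond on the left, are both ring bonds on the right. N8-O3 links the same two atoms on both sides of the arrow.

In the product, C6 stands between O3 and C7 and keeps its methyl group, C7 stands between C6 and C2 and keeps its bromine atom, and C2 stands between C7 and N8 and keeps its aryl group.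

At the saddle point, the reacting atoms form a ring of five atoms. From there the path runs down on one side to the complex of the two molecules and on the other side to the product.

Energies are electronic, at B3LYP-D3(BJ)/def2-SVP in the gas phase, counted from the complex of the two partners; how far a bond has come means the share made of its change in Wiberg bond order between the path's two ends. 18.9 kcal/mol up to the saddle point, -75.9 kcal/mol from end to end of the path. The saddle point has C2-C7 at 2.28 Å (bond order 0.24) and O3-C6 at 2.31 Å (bond order 0.19). 18%: so far, on the mean, the two forming bonds have come at the saddle point; over 118 steps of the class, computed alike, the median is 18%, and the middle eight tenths run from 16% to 20%: this step lies inside that span. These steps split at their median reaction energy, -76.2 kcal/mol: the more downhill half has its saddle points at a median of 17%, the other half at 19%: in this class the bonds have come less far at the saddle points of the more downhill steps; this step is of the less downhill half. Its class beside two others computed alike, in the order of their median reaction energies; each gives that median and the median of how far the bonds have come at the saddle points: this step's class, 118 steps: -76.2 kcal/mol, 18%; a four-electron ring opening of a 2H-oxete, 209 steps: -27.6 kcal/mol, 48%; an ester pyrolysis (syn elimination of an acid from a carboxylic or carbonic ester), 54 steps: +9.6 kcal/mol, 53%. On a next step of this step's class allow for 2 points to either side of the class's median: eight of ten or more of its steps lie within that; less far the more downhill that next step is.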